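In which ring of atoms do the bonds change in `CC(=O)[C:1]1=[N:6][C:5](=O)[O:2]C1>>CC(=O)[C:1]1([N:6]=[C:5]=O)C[O:2]1`, and how high is the barrier of this step?

This step is classed by the bonds that change in it: a carbon-oxygen bond forms, a carbon-oxygen bond breaks, a carbon-nitrogen single bond becomes a double bond and a carbon-nitrogen double bond becomes a single bond; the other members are steps that start from one molecule, taken from a public data set and computed anew, that share this pattern. In the steps of one class the same bonds change and the same ones share an atom; the members have at most 9 non-hydrogen atoms.

At the saddle point C1, O2, C5 and N6 form a ring of four atoms, and every bond that changes lies on it. The reactant is one molecule with a five-membered ring: C1, N6, C5, O2 and an unlabelled methylene carbon that links O2 back to C1. C1 is doubly bonded to N6 and carries an acetyl group outside the ring. C5 stands between N6 and O2 and carries a carbonyl oxygen outside the ring. O2 is a ring oxygen with two single bonds, one to C5 and one to the methylene carbon. C1 and O2 are unbonded in the reactant, with the methylene carbon between them. In the step, the new bond C1-O2 forms and C5-O2 breaks. C1-N6 drops to a single bond, and C5-N6 rises to a double bond. The product has a three-membered ring of C1, O2 and the methylene carbon. C1 now bears the acetyl group and an isocyanate group attached through N6, with C5 doubly bonded to both N6 and its oxygen.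

In this class one molecule passes through the saddle point; its barriers here are measured from the minimum at the reactant end of the path, at B3LYP-D3(BJ)/def2-SVP, gas phase, on that level's own geometries and harmonic frequencies. Vibrations keep half a quantum each even at absolute zero: the zero-point energy; its change on the way to the saddle point goes into the barrier. This step has an electronic barrier of 64.1 kcal/mol; with zero-point energy it stands at 62.0 kcal/mol: a correction of -2.1 kcal/mol. 66 of this class's steps give a median correction of -2.2 kcal/mol; their middle four fifths span -2.8 kcal/mol to -1.3 kcal/mol; the step told here lies inside that range. The rule to carry over: electronic barrier less 2.2 kcal/mol gives the barrier with zero-point energy, within 0.9 kcal/mol for at least four in five counted steps. Tried on this step: 64.1 kcal/mol with 2.2 kcal/mol taken off comes to 61.9 kcal/mol; the calculation gives 62.0 kcal/mol: 0.1 kcal/mol off, inside the margin.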